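What is the barrier of the step `O=c1o[cH:9][cH:1][cH:7][cH:2]1.CO[C:3]#[C:4]C>>CO[C:3]1=[C:4](C)[C@H:9]2OC(=O)[C@@H:2]1[CH:7]=[CH:1]2`, and on what does its value depend?

In `O=c1[cH:2][cH:7][cH:1][cH:9]o1`, C2 stands next to the carbonyl carbon and C9 is bonded to the ring oxygen, with C7 and C1 between them. In `C[C:4]#[C:3]OC`, C3 carries the methoxy group and C4 carries the methyl group. The step drawn here, read from left to right, is a Diels-Alder reaction of a 2-pyrone with an alkyne. Two bonds form, C2-C3 and C9-C4. C3-C4 drops to a double bond, C7-C1 rises to a double bond, and C2-C7 and C1-C9 drop to single bonds.

The forecaster reasoned that the methoxy and methyl groups would make the alkyne electron-rich and the lactone carbonyl would make the ring electron-poor. The forecaster expected that pairing to keep the barrier down. The ring would have to give up its delocalization, and the linear alkyne would have to bend, and each of these should cost energy. For the overall energy, the forecaster reasoned that two sigma bonds replacing two pi bonds should be strongly favourable, and that an alkyne should give a more exothermic adduct than an alkene. The lost delocalization and the new bridged bicyclic skeleton were expected to pay back part of that gain.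

Barriers are counted from the separated molecules; unless something else is named they are given in electronic energy, in the gas phase, at ωB97M-V/def2-TZVP//B3LYP-D3(BJ)/def2-SVP. The calculation gives a barrier of 23.9 kcal/mol in electronic energy above the separated molecules at ωB97M-V/def2-TZVP//B3LYP-D3(BJ)/def2-SVP in the gas phase. The blind forecast of 27.0 kcal/mol for the barrier in electronic energy above the separated molecules at ωB97M-V/def2-TZVP//B3LYP-D3(BJ)/def2-SVP in the gas phase lies 3.1 kcal/mol over the calculated value.

The complex of the two partners is a starting point of its own, with a barrier of 29.9 kcal/mol in electronic energy above the complex of the two partners at ωB97M-V/def2-TZVP//B3LYP-D3(BJ)/def2-SVP in the gas phase. Counted from the complex of the two partners the barrier in electronic energy at B3LYP-D3(BJ)/def2-SVP in the gas phase is 8.0 kcal/mol higher than counted from the separated molecules. Keep basis-set superposition in mind: with a double-zeta basis, partners that sit close use each other's basis functions, so the complex and the saddle point both come out a few kcal/mol too low relative to the separated molecules.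

The next thing to vary is the level of theory, with the geometries left as they are. With the saddle point and the minima on both sides kept as optimised at B3LYP-D3(BJ)/def2-SVP, the barrier in electronic energy above the separated molecules in the gas phase comes to 19.3 kcal/mol at B3LYP-D3(BJ)/def2-SVP, 18.2 kcal/mol at B3LYP-D3(BJ)/6-31G(d), 24.8 kcal/mol at M06-2X/def2-TZVP, 17.4 kcal/mol at PBE0-D3(BJ)/def2-SVP and 23.9 kcal/mol at ωB97M-V/def2-TZVP. Each rescoring has its own shift: set against B3LYP-D3(BJ)/def2-SVP, M06-2X/def2-TZVP//B3LYP-D3(BJ)/def2-SVP raises the barrier, counted from the separated molecules, by 5.5 kcal/mol, both in electronic energy in the gas phase. In the same comparison, set against B3LYP-D3(BJ)/def2-SVP, PBE0-D3(BJ)/def2-SVP//B3LYP-D3(BJ)/def2-SVP lowers the barrier, counted from the separated molecules, by 1.9 kcal/mol, both in electronic energy in the gas phase, and set against B3LYP-D3(BJ)/def2-SVP, B3LYP-D3(BJ)/6-31G(d)//B3LYP-D3(BJ)/def2-SVP lowers the barrier, counted from the separated molecules, by 1.1 kcal/mol, both in electronic energy in the gas phase.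

Then comes the medium: going from the gas phase to a conductor-like polarizable continuum model of acetonitrile at B3LYP-D3(BJ)/def2-SVP, in electronic energy, raises the barrier, counted from the separated molecules, by 1.7 kcal/mol, and going from the gas phase to the SMD (solvation model based on density) continuum model of acetonitrile at B3LYP-D3(BJ)/def2-SVP, in electronic energy, raises the barrier, counted from the separated molecules, by 1.7 kcal/mol. In the remaining two models, going from the gas phase to a conductor-like polarizable continuum model of toluene at B3LYP-D3(BJ)/def2-SVP, in electronic energy, moves the barrier, counted from the separated molecules, by 0.9 kcal/mol, which counts as about the same, and going from the gas phase to the SMD (solvation model based on density) continuum model of toluene at B3LYP-D3(BJ)/def2-SVP, in electronic energy, raises the barrier, counted from the separated molecules, by 1.2 kcal/mol.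

The step leads to a reaction energy of -44.9 kcal/mol in electronic energy between the separate, relaxed molecules of the two sides at ωB97M-V/def2-TZVP//B3LYP-D3(BJ)/def2-SVP in the gas phase. The blind forecast of -22.0 kcal/mol for the reaction energy in electronic energy between the separate, relaxed molecules of the two sides at ωB97M-V/def2-TZVP//B3LYP-D3(BJ)/def2-SVP in the gas phase lies 22.9 kcal/mol over the calculated value. The path has a reaction energy of -39.0 kcal/mol in electronic energy between the minima at the two ends of the path at ωB97M-V/def2-TZVP//B3LYP-D3(BJ)/def2-SVP in the gas phase. The geometry search gives a reaction energy of -33.7 kcal/mol in electronic energy between the minima at the two ends of the path at B3LYP-D3(BJ)/def2-SVP in the gas phase.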